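In `C/[N+:3]([CH2-:6])=[CH:5]\C#N.Cl[C:1]#[CH:8]>>C[N:3]1[CH2:6][C:1](Cl)=[CH:8][C@@H:5]1C#N` two bonds have to be made, C5-C8 and C6-C1, and no bond of the drawn structures has to be broken outright. In the same step C8-C1 drops to a double bond and N3-C5 to a single bond. The partners are the ylide `[CH2-:6]/[N+:3](C)=[CH:5]/C#N` and the alkyne `[CH:8]#[C:1]Cl`. Read along its chain, the ylide has C6 as a methylene end with a formal negative charge. N3 carries a formal positive charge and a methyl group, and C5 is joined to N3 by a double bond and bears one hydrogen and the cyano group. The alkyne has two unlike ends: C1 bears the chlorine and C8 the hydrogen. Two ends meet two ends, and two pairings can be drawn; the one at hand joins C6 to C1 and C5 to C8. The chain of C6, N3 and C5 supplies three ring atoms and the alkyne supplies two. In the product `C[N:3]1[CH2:6][C:1](Cl)=[CH:8][C@@H:5]1C#N` the ring has five atoms: N3, C6, C1, C8 and C5. C5 goes from a carbon with three neighbours to one with four, and it is now a stereocentre, with its configuration as drawn. C6 becomes a ring methylene, and N3 a neutral tertiary amine nitrogen that keeps its methyl group. The one carbon-carbon double bond of the ring is C8-C1, with the chlorine on C1. The product carries no formal charge. What the drawings leave open is the height of the barrier.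

Each number in a solvent rests on single points at the gas-phase geometries, in electronic energy at B3LYP-D3(BJ)/def2-SVP, and is set against the gas phase; the barrier is counted from the complex of the two partners; up to 0.5 kcal/mol counts as about the same. The calculation gives this saddle point a barrier of 5.8 kcal/mol in the gas phase. Throughout the step C5 keeps its cyano group. In acetonitrile the conductor-like model raises the barrier by 0.4 kcal/mol and SMD lowers it by 0.2 kcal/mol: both count as about the same as in the gas phase. C1 likewise keeps its chlorine and C8 its hydrogen. In toluene the conductor-like model raises the barrier by 0.1 kcal/mol and SMD lowers it by 0.3 kcal/mol: both count as about the same as in the gas phase. In the conductor-like model the barrier comes out about the same in acetonitrile and in toluene: 0.3 kcal/mol apart. The charges are IAO charges. The labelled atoms are N3, the nitrogen bearing the methyl group, C5 and C6, the two carbons bonded to it in the ylide, and C1 and C8, the two alkyne carbons; at them C5-C8 and C6-C1 form, C8-C1 drops to a double bond and N3-C5 drops to a single bond. At the transition state the labelled atoms bear about as much charge, signs aside, as at the reactant end of the path. Of every 100 steps computed alike whose labelled atoms bear about as much charge, signs aside, at the transition state, acetonitrile in the conductor-like model lowers the barrier in 51, leaves it about the same in 33 and raises it in 16: this step is one of the 33 with about the same barrier; in SMD acetonitrile leaves this step's barrier about the same.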